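Bonds to make and break, by label, in `C/[CH:6]=[N:3]/O.C[O:9][CH2:1]O>>C[O:9][CH:6](C)[N:3](O)[CH2:1]O`: C1-N3 and O9-C6 form, C1-O9 breaks. The steps classed with this one are steps that start from two molecules, taken from a public data set and computed anew; they share one pattern of bonds with it: a carbon-nitrogen bond forms, a carbon-oxygen bond forms, a carbon-oxygen bond breaks and a carbon-nitrogen double bond becomes a single bond. Of a structure only the changing bonds, and which of them have an atom in common, decide on membership; 10 non-hydrogen atoms is the largest member's size. One partner is acetaldehyde oxime. Its C6 carries a methyl group and a hydrogen and is double-bonded to N3, and N3 carries a hydroxyl group. The other partner is methoxymethanol. Its C1 is a methylene carbon with a hydroxyl group on it, and its O9 links C1 to a methyl group. Note to self: each of C1, O9, C6 and N3 takes a new partner from the other molecule. C6-N3 drops to a single bond. At the saddle point the four reacting atoms form a ring, with C1, O9, C6 and N3 in that order round it. The two molecules end as one open-chain molecule. In it N3 bears its hydroxyl group, C6 and a hydroxymethyl group whose carbon is C1, and C6 bears its methyl group, its hydrogen, N3 and a methoxy group whose oxygen is O9. Gas phase, electronic energies, barriers from the separated molecules; the geometries come from B3LYP-D3(BJ)/def2-SVP. This step's barrier reads 68.5 kcal/mol at B3LYP-D3(BJ)/def2-SVP and 75.9 kcal/mol at ωB97M-V/def2-TZVP, a move by +7.4 kcal/mol. That move has a median of +4.3 kcal/mol in its class (70 steps computed alike) and runs from +2.3 kcal/mol to +7.9 kcal/mol in eight of ten: this step lies inside that span. The barrier at ωB97M-V/def2-TZVP of a next step computed alike is estimated by its barrier at B3LYP-D3(BJ)/def2-SVP with the class's median added, give or take 3.6 kcal/mol: eight of ten or more of the counted steps lay inside. 7.4 kcal/mol is this step's miss with nothing added, 3.1 kcal/mol its miss with the median added (68.5 kcal/mol gives 72.8 kcal/mol, against 75.9 kcal/mol at ωB97M-V/def2-TZVP); the second is within the allowance. This step is itself among the 70 steps counted.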